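Groups first, read straight off the drawing: `CC(C)(C)[C:8]1=[C:7](Cl)[CH2:6][C:3](=[O:1])[CH2:9]1>>CC(C)(C)[C:8]([C:7](Cl)=[CH2:6])=[CH2:9].[C-:3]#[O+:1]`. On the left stands one molecule, a ring of five carbon atoms holding a ketone and a carbon-carbon double bond. The ketone carbon C3 carries O1 and has just its two ring neighbours, C6 and C9. Both neighbours are methylene groups, with two hydrogens each and no substituent. The substituents sit one atom further out, on the two alkene carbons. C7, next to C6, bears a chlorine atom. C8, next to C9, bears a tert-butyl group. C7 and C8 are joined by the ring's double bond, so the two sides of the ketone carry different groups at that outer position. On the right stand two molecules, the open-chain diene `C=C(Cl)C(=C)C(C)(C)C` and carbon monoxide `[C-]#[O+]`.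

The step drawn here, read from left to right, is a cheletropic loss of carbon monoxide from a cyclic ketone to a diene.

Now the bookkeeping, for my own later use. Two bonds break: C6-C3 and C9-C3. Both are bonds to the ketone carbon, and they are the only links that hold C3 and O1 to the rest of the ring. No bond forms between atoms that were unconnected on the left. Every other change is a change of bond order, which makes six changing bonds in all. C6-C7 rises to a double bond. C8-C9 rises to a double bond. C7-C8 drops to a single bond. C3-O1 rises to a triple bond, and carbon monoxide is drawn with a formal negative charge on C3 and a formal positive charge on O1.

Reading the product along its chain gives C6, C7, C8, C9, with methylene ends at C6 and C9. The chlorine atom stays on C7 and the tert-butyl group stays on C8. No hydrogen moves anywhere in the step. The former ring double bond is now the single bond in the middle of the diene, flanked by the two new double bonds.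

How far have the two breaking bonds come at the saddle point, and where does that stand among steps of the same class?

How far a bond has come means the share that it has made of its change in Wiberg bond order between the path's two ends; energies are electronic, at B3LYP-D3(BJ)/def2-SVP, in the gas phase, counted from the minimum at the reactant end of the path. The barrier comes to 57.5 kcal/mol, the reaction energy to +30.3 kcal/mol. At the saddle point C6-C3 measures 2.13 Å (bond order 0.40) and C9-C3 measures 2.11 Å (bond order 0.41). 58%: so far, on the mean, the two breaking bonds have come at the saddle point; over 333 steps of the class, computed alike, the median is 58%, and the middle eight tenths run from 56% to 60%: this step lies inside that span. Cut in two at their median reaction energy, +28.4 kcal/mol, these steps stand so: the less uphill half has its saddle points at a median of 57%, the other half at 58%: within a point of each other: in this class the two halves do not part; this step is of the more uphill half. Its class beside two others computed alike, in the order of their median reaction energies; each gives that median and the median of how far the bonds have come at the saddle points: a 1,3-dipolar cycloaddition of a nitrile ylide to an alkyne, 46 steps: -91.5 kcal/mol, 16%; a [2+2] cycloaddition of a ketene with an alkene to a cyclobutanone, 53 steps: -28.4 kcal/mol, 41%; this step's class, 333 steps: +28.4 kcal/mol, 58%. In this step's class the bonds have come within 2 points of the class's median in eight of ten or more of the steps: so much to allow for on a next step of the class. With the geometries unchanged, a better level, ωB97M-V/def2-TZVP, gives this step a reaction energy of +25.8 kcal/mol. At ωB97M-V/def2-TZVP the median reaction energy for this step's class would be about +24 kcal/mol in place of +28.4 kcal/mol.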